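`Cl[C:1]#[N+:6][O-:2].[CH2:3]=[O:8]>>Cl[C:1]1=[N:6][O:2][CH2:3][O:8]1`

`C[C:1]#[N+:6][O-:2].[CH2:3]=[O:8]>>C[C:1]1=[N:6][O:2][CH2:3][O:8]1`

As drawn, from left to right, either reaction is a 1,3-dipolar cycloaddition of a nitrile oxide to a carbonyl group.

The single change between the two structures is the group on C1: a chlorine atom in the chloro member, a methyl group in the methyl member. In each member, C1 is triply bonded to N6, which carries a formal positive charge, and N6 is bonded to O2, which carries a formal negative charge. The partner in both reactions is formaldehyde, with C3 as its methylene carbon, doubly bonded to O8. Two bonds form in both reactions: C1-O8 and O2-C3. No bond breaks outright as drawn; the C1-N6 triple bond drops to a double bond, and the O8-C3 double bond drops to a single bond. The varied group sits directly on C1, an atom that gains a bond. The products are five-membered rings, running C1, N6, O2, C3, O8, with no formal charges: the chloro member's ring bears chlorine on C1, the methyl member's ring a methyl group.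

The zero of both barriers is the separated molecules; each structure is the one optimised at B3LYP-D3(BJ)/def2-SVP, whatever the level of its energy; at 1.0 kcal/mol or less a gap counts as too close to call; electronic energy and the gas phase apply to every barrier here.

For the chloro member the barrier at B3LYP/def2-SVP is 9.4 kcal/mol, for the methyl member it is 11.1 kcal/mol: the chloro member has the lower barrier, by 1.7 kcal/mol.

At B3LYP-D3(BJ)/def2-SVP one finds a barrier of 6.0 kcal/mol for the chloro member and of 7.6 kcal/mol for the methyl member, a gap of 1.6 kcal/mol with the chloro member as the lower.

The chloro member's barrier moves by -3.4 kcal/mol from B3LYP/def2-SVP to B3LYP-D3(BJ)/def2-SVP, the methyl member's by -3.5 kcal/mol; with its sign, as the methyl member's barrier less the chloro member's, the gap reads +1.7 kcal/mol and then +1.6 kcal/mol: a move of 0.1 kcal/mol.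

With 38 pairs of 39 reactions of this class counted, the sizes of the moves have these medians: 5.0 kcal/mol for a barrier, 0.8 kcal/mol for a gap; for eight of ten gaps the move is 1.0 kcal/mol or less; of the 30 pairs whose gap is called at B3LYP/def2-SVP, the order at B3LYP-D3(BJ)/def2-SVP is the same in 29, the reverse in none and too close to call in 1; this pair is one of those counted.

Turning to a further pair of the class, carry the gap over from B3LYP/def2-SVP to B3LYP-D3(BJ)/def2-SVP unchanged and allow 1.0 kcal/mol, which covers eight cases of ten; a single barrier is another matter: its median move, 5.0 kcal/mol, is at least twice the gap's, 0.8 kcal/mol; these numbers are on the change of level alone, not on how true either level is.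

For this pair the gap's move is 0.1 kcal/mol: within the 1.0 kcal/mol that covers eight cases of ten; the chloro member has the lower barrier at B3LYP/def2-SVP and at B3LYP-D3(BJ)/def2-SVP alike: the order holds.

How often such an estimate holds was counted on some computed cases of the class; for further cases it may hold less often.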